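`c1cc([C@H:8]2[CH:6]=[CH:3][CH2:1]2)co1`

A furan ring is bonded directly to C8, a saturated carbon of a cyclobutene ring, and C8 also carries one hydrogen. The furan is attached through a carbon that is separated from the furan oxygen by one further carbon. The two ring neighbours of C8 differ: C6 is a vinylic carbon with one hydrogen, and C1 is the methylene carbon of the ring. C6 and C3 share the double bond of the four-membered ring, and C3 is bonded to C1, so the ring runs from C8 through C6, C3 and C1 and back to C8. The reaction as drawn is `c1cc([C@H:8]2[CH:6]=[CH:3][CH2:1]2)co1>>c1cc(/[CH:8]=[CH:6]/[CH:3]=[CH2:1])co1`. One molecule stands on each side, with no partner, and the two sides have the same atoms, so reactant and product are isomers. On the right the ring is gone: C8 and C1 share no bond in the product, so C8-C1 breaks. No new bond appears between atoms that were unbonded on the left. The remaining changes lie in the bond orders as drawn. C8-C6 rises to a double bond, C3-C1 rises to a double bond, and C6-C3 drops to a single bond. The product is therefore an open diene chain of four carbons, with the furan ring at C8 on one end and a methylene terminus at C1 on the other. The furan ring appears on both sides with the same bonds, and its link to C8 stays in place. C8 is a stereocentre in the reactant, drawn with a defined configuration. In the product it is an alkene carbon, and the C8-C6 double bond is drawn trans. How high does the saddle point between these two structures lie?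

Each number in a solvent rests on single points at the gas-phase geometries, in electronic energy at B3LYP-D3(BJ)/def2-SVP, and is set against the gas phase; the barrier is counted from the minimum at the reactant end of the path; up to 0.5 kcal/mol counts as about the same. For this ring opening, the calculation finds a barrier of 27.8 kcal/mol in the gas phase. In acetonitrile the conductor-like model lowers the barrier by 0.2 kcal/mol and SMD raises it by 0.3 kcal/mol: both count as about the same as in the gas phase. In toluene the conductor-like model lowers the barrier by 0.1 kcal/mol and SMD raises it by 0.4 kcal/mol: both count as about the same as in the gas phase. Between the two solvents in the conductor-like model the barrier differs by 0.1 kcal/mol, which counts as about the same. By charge is meant the IAO charge. The labelled atoms are the carbons of the cyclobutene ring as drawn, C8, C6, C3 and C1: C8-C1 breaks, C8-C6 and C3-C1 each rise to a double bond, and C6-C3 drops to a single bond. The labelled atoms bear about as much charge, whatever its sign, at the transition state as at the reactant end of the path. Of every 100 steps computed alike whose labelled atoms bear about as much charge, signs aside, at the transition state, acetonitrile in the conductor-like model lowers the barrier in 51, leaves it about the same in 33 and raises it in 16: this step is one of the 33 with about the same barrier; in SMD acetonitrile leaves this step's barrier about the same.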